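Which bonds have to be made and broken, named by their labelled atoms, in the step `O=[N+]([O-])c1cccc([C:3]#[N+:6][S-:5])c1.C[C:2]#[C:9]Br>>C[c:2]1[c:3](-c2cccc([N+](=O)[O-])c2)[n:6][s:5][c:9]1Br`? As drawn, from left to right, this step is a 1,3-dipolar cycloaddition of a nitrile sulfide to an alkyne.

Two bonds have to be made, C3-C2 and S5-C9, and no pair of atoms bonded on the left stands apart on the right. The left side holds two molecules. One is the nitrile sulfide `O=[N+]([O-])c1cccc([C:3]#[N+:6][S-:5])c1`, whose reacting ends are C3 and S5, with N6 between them. N6 carries a formal positive charge and S5 a formal negative charge. C3 bears a benzene ring, and that ring has a nitro group meta to C3. The other molecule is the bromoalkyne `C[C:2]#[C:9]Br`, whose two carbons carry different groups: a methyl group on C2 and a bromine atom on C9. The drawing therefore fixes which end meets which, with the carbon end of the nitrile sulfide bonded to the methyl-bearing carbon and the sulfur end bonded to the bromine-bearing carbon. The right side holds one molecule, `C[c:2]1[c:3](-c2cccc([N+](=O)[O-])c2)[n:6][s:5][c:9]1Br`, an isothiazole, whose ring has five atoms. Its drawing has no formal charge on N6 or S5. C3-N6 is a triple bond on the left and a double bond in a Kekulé drawing of the product. C2-C9 is likewise a triple bond on the left and a double bond in that drawing.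

Throughout this class two molecules become one; for both reaction energies the reactant side's energy is taken off the product side's: a difference between the separate, relaxed molecules of the two sides; energies, geometries and harmonic frequencies alike come from B3LYP-D3(BJ)/def2-SVP, gas phase. This step has an electronic reaction energy of -82.4 kcal/mol; with zero-point energy it stands at -78.6 kcal/mol: a correction of +3.8 kcal/mol. Joining two molecules into one turns part of their free motion into vibrations; each vibration holds zero-point energy even at absolute zero, and the product side carries more of that energy. Class aside, over 22,029 computed steps in which two molecules become one, none larger than 28 non-hydrogen atoms, the corrections have their median at +4.5 kcal/mol; +3.4 kcal/mol to +5.6 kcal/mol holds four in five; where no class is known, add 4.5 kcal/mol to the electronic reaction energy and keep a margin of 1.1 kcal/mol. That margin comes from the classes counted, most of them cycloadditions, and holds less often outside them. Counting this class alone, 396 steps give a median correction of +4.1 kcal/mol, four in five between +3.6 kcal/mol and +4.8 kcal/mol; this step's own correction lies inside that range. On a further step of the class the estimate of the reaction energy with zero-point energy is its electronic reaction energy plus 4.1 kcal/mol, give or take 0.7 kcal/mol (how far that range reaches from its median); such a margin covers the correction alone and says nothing of how accurate either reaction energy is. This step by the coarser rule: -77.9 kcal/mol, against -78.6 kcal/mol from the calculation, a gap of 0.7 kcal/mol, inside that rule's margin of 1.1 kcal/mol. With the class's median instead, -82.4 kcal/mol plus 4.1 kcal/mol makes -78.3 kcal/mol, 0.3 kcal/mol away from the computed -78.6 kcal/mol, inside the class's margin of 0.7 kcal/mol; here the class's rule comes nearer.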